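Question: for the shift of the carbamoyl carbon in `NC(=O)C/N=N/O` to give `C=NN(O)C(N)=O`, how high is the barrier, how long are the two partial bonds at the saddle point, and where along the path does the saddle point lie?

The forecaster could see the two drawn structures, the list of bonds that change, and the level and medium at which the answer was wanted. It could see no energy, no optimised geometry and no frequency. What the drawings tell is this. In the labelled reaction `N[C:9](=O)[CH2:6]/[N:4]=[N:8]/O>>N[C:9](=O)[N:8](O)[N:4]=[CH2:6]` the carbonyl carbon C9 carries an amino group and is joined to the methylene carbon C6. C6 is joined to N4, and N4 is doubly bonded to N8, which bears the hydroxyl group. In the product C9 sits on N8. C9-N8 forms and C6-C9 breaks. C6-N4 rises to a double bond, and N8-N4 drops to a single bond. C6 and N8 are both neighbours of N4, so the four atoms C6, N4, N8 and C9 close a ring of four atoms when C9 is passed across.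

From these drawings the forecaster pictured the lone pair on N8 attacking C9. It reasoned that the electron pair of the breaking bond would flow toward C6 and N4. The forecaster thought that the hydroxyl and amino groups could ease the shift by donation. It reasoned that the small cyclic arrangement and the robust bond to be broken would nevertheless keep the barrier at the level of a thermal acyl migration. For the geometry, both partial bonds were expected to be stretched at the saddle point. The breaking bond should be pulled beyond its normal length, and the forming bond should still be long. The forecaster reasoned that the carbonyl carbon would only begin to pyramidalize at that distance. The forecaster judged breaking and forming to be about equally advanced, and it judged the exchange of bonds to be roughly thermoneutral. It concluded that the saddle point should be central.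

Now the calculation, starting with the geometry. The reacting atoms form the ring of four atoms at the saddle point, which has a single imaginary frequency of 658i cm-1. The new bond comes out with C9-N8 measuring 1.94 Å at the transition state, on its way to C9-N8 measuring 1.42 Å at the product end of the path. On this distance, the blind forecast of 1.95 Å for C9-N8 at the transition state came out 0.01 Å too long, which counts as a hit. The bond to be given up starts with C6-C9 measuring 1.54 Å at the reactant end of the path, and the optimised saddle point has C6-C9 measuring 2.27 Å at the transition state. The forecast of 2.10 Å for C6-C9 came out 0.17 Å too short.

Lengths alone leave open how much bonding is left, and bond orders answer that; charges are IAO charges and bond orders are Wiberg bond orders in the IAO basis, at B3LYP-D3(BJ)/def2-SVP. The saddle point shows a bond order of 0.41 for C9-N8 at the transition state and a bond order of 0.33 for C6-C9. The two bonds along the chain stand between their drawn values, with a bond order of 1.35 for C6-N4 and a bond order of 1.54 for N8-N4. Expressed as progress, C9-N8 stands at 39% of its change in bond order, while C6-C9 stands at 65% of its change in bond order. In the computed comparison of the two, C6-C9 is further along than C9-N8 at the transition state. Breaking thus runs further ahead of forming than the forecaster expected when it judged the two about equally advanced. Averaged, the two forming and breaking bonds have made 52% of their change in bond order on average at the transition state. As to the place of the saddle point on the path, the blind forecast that the transition state would be central holds: the transition state is central. The migrating carbon keeps its charge almost untouched, with a charge of 0.44 e on C9 at the reactant end of the path and a charge of 0.43 e on C9 at the transition state. The methylene carbon goes from a charge of -0.19 e on C6 at the reactant end of the path to a charge of -0.27 e on C6 at the transition state.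

The energies remain. For these, the level is ωB97M-V/def2-TZVP//B3LYP-D3(BJ)/def2-SVP in the gas phase and the energies are given in electronic energy, unless something else is named; a barrier is counted from the minimum at the reactant end of the path. Between the two minima the calculation finds a reaction energy in electronic energy between the minima at the two ends of the path at ωB97M-V/def2-TZVP//B3LYP-D3(BJ)/def2-SVP in the gas phase that comes to 14.4 kcal/mol. At this level and between these minima, the shift is more uphill than the roughly thermoneutral exchange that the forecaster expected. The climb to the saddle point was evaluated with three functionals on one geometry: with the saddle point and the minima on both sides kept as optimised at B3LYP-D3(BJ)/def2-SVP, the barrier in electronic energy above the minimum at the reactant end of the path in the gas phase comes to 74.6 kcal/mol at B3LYP-D3(BJ)/def2-SVP, 80.9 kcal/mol at M06-2X/def2-TZVP and 80.6 kcal/mol at ωB97M-V/def2-TZVP. Regarding the height of that climb, the blind forecast of 40.0 kcal/mol for the barrier in electronic energy above the minimum at the reactant end of the path at ωB97M-V/def2-TZVP//B3LYP-D3(BJ)/def2-SVP in the gas phase came out 40.6 kcal/mol too low.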